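Take the two partners as you find them on the page. `[CH:8]#[N+:3][NH-:7]` is a chain of three heavy atoms: C8 bears one hydrogen, N3 in the middle bears the formal plus charge, and N7 bears one hydrogen and the formal minus charge. `CC(=O)O[CH:4]=[CH2:1]` has a double bond between C4 and C1. C4 carries the oxygen of the ester group and keeps one hydrogen, while C1 is a bare methylene end.

What has to happen? Each end of the three-atom chain must find a carbon of the double bond, and a ring of five atoms closes. C4-C1 drops to a single bond and C8-N3 drops from a triple to a double bond on either route.

How many ways can that go? You have two. One is the substituted carbon at carbon path. There C8-C4 forms and N7-C1 forms: `[CH:8]#[N+:3][NH-:7].CC(=O)O[CH:4]=[CH2:1]>>CC(=O)O[C@@H:4]1[CH:8]=[N:3][NH:7][CH2:1]1`. In its product, `CC(=O)O[C@@H:4]1[CH:8]=[N:3][NH:7][CH2:1]1`, C4 is bonded to C8 and C1. The other is the substituted carbon at nitrogen path. There C8-C1 forms and N7-C4 forms: `[CH:8]#[N+:3][NH-:7].CC(=O)O[CH:4]=[CH2:1]>>CC(=O)O[C@@H:4]1[NH:7][N:3]=[CH:8][CH2:1]1`. In its product, `CC(=O)O[C@H:4]1[CH2:1][CH:8]=[N:3][NH:7]1`, C4 is bonded to N7 and C1, with the ester oxygen still on it.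

What would you predict from the drawings alone? The forecaster reasoned that C8 would be the more electrophilic end of the chain and N7 the more nucleophilic end. It reasoned that the ester oxygen would donate into the double bond. That donation should leave C1 electron-rich and C4 depleted. The forecaster expected that C8 would reach for C1 and that N7 would settle on C4. On the rival route it expected a mismatch of polarity at both new bonds. The forecaster expected that the substituted carbon at nitrogen path would win. It also guessed a size for the gap between the two barriers.

The level is ωB97M-V/def2-TZVP//B3LYP-D3(BJ)/def2-SVP in the gas phase and the energies are given in electronic energy, unless something else is named; a barrier is counted from the separated molecules. On the ordering of the paths, the blind forecast that the substituted carbon at nitrogen path would have the lower barrier holds: the barrier in electronic energy above the separated molecules at ωB97M-V/def2-TZVP//B3LYP-D3(BJ)/def2-SVP in the gas phase on the substituted carbon at nitrogen path, 7.8 kcal/mol, is lower than that on the substituted carbon at carbon path, 10.2 kcal/mol. The blind forecast of 3.0 kcal/mol for the gap by which the substituted carbon at nitrogen path would lie below the other, both barriers taken in electronic energy above the separated molecules at ωB97M-V/def2-TZVP//B3LYP-D3(BJ)/def2-SVP in the gas phase, came out 0.6 kcal/mol too large, which counts as a hit.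

How far have the new bonds come at each transition state? By bond order is meant the Wiberg bond order in the IAO basis, by charge the IAO charge, at B3LYP-D3(BJ)/def2-SVP. C8-C4 has made 27% of its change in bond order at the transition state of the substituted carbon at carbon path, and N7-C1 has made 27% of its change in bond order. C8-C4 and N7-C1 are about equally far along at the transition state of the substituted carbon at carbon path. Turn to the other path: C8-C1 has made 28% of its change in bond order at the transition state of the substituted carbon at nitrogen path, and N7-C4 has made 19% of its change in bond order. Where on each path does the saddle point stand? The transition state is early in both paths.

Put the two barriers side by side once more: the barrier in electronic energy above the separated molecules at ωB97M-V/def2-TZVP//B3LYP-D3(BJ)/def2-SVP in the gas phase of the substituted carbon at carbon path lies 2.4 kcal/mol above that of the substituted carbon at nitrogen path. The substituted carbon at nitrogen path is favoured over the substituted carbon at carbon path, of the paths computed. A second pair of barriers stands beside these: the barrier in electronic energy above the separated molecules at B3LYP-D3(BJ)/def2-SVP in the gas phase on the substituted carbon at carbon path, 6.7 kcal/mol, is higher than that on the substituted carbon at nitrogen path, 4.2 kcal/mol. And what of the two products? The reaction energy in electronic energy between the separate, relaxed molecules of the two sides at ωB97M-V/def2-TZVP//B3LYP-D3(BJ)/def2-SVP in the gas phase on the substituted carbon at nitrogen path, -74.0 kcal/mol, is lower than that on the substituted carbon at carbon path, -67.1 kcal/mol.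

Now look at the atoms at the two transition states. At the carbon end of the chain, the charge on C8 at the transition state of the substituted carbon at nitrogen path, -0.15 e, and that at the transition state of the substituted carbon at carbon path, -0.16 e, are about the same. The carbons of the former double bond come next, with C4 with a charge of 0.06 e at the transition state of the substituted carbon at nitrogen path and C1 with a charge of -0.33 e. The same two carbons on the rival route have C4 with a charge of 0.03 e at the transition state of the substituted carbon at carbon path and C1 with a charge of -0.31 e. What about the nitrogen end of the chain? The charge on N7 at the transition state of the substituted carbon at nitrogen path, -0.37 e, is more negative than that at the transition state of the substituted carbon at carbon path, -0.33 e. Does the barrier go along with the charge on N7 at the transition state? In this pair the lower barrier in electronic energy above the separated molecules at ωB97M-V/def2-TZVP//B3LYP-D3(BJ)/def2-SVP in the gas phase goes with the more negative charge on N7 at the transition state.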